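The forecaster had the drawn step in front of it, `C[N:6]([C:4](OC1CC1)=[O:7])[Si:5](C)(C)C>>C/[N:6]=[C:4](\OC1CC1)[O:7][Si:5](C)(C)C`, and it knew which bonds change. It had no energy, no distance and no bond order; all of those belong to the calculation.

What do the structures show? On the left, N6 carries a methyl group, the silicon Si5 with its three methyl groups, and C4. C4 carries O7 as a carbonyl oxygen and also the cyclopropyloxy group. On the right, Si5 sits on O7 and N6 keeps its methyl group. Si5-N6 breaks and Si5-O7 forms, N6-C4 rises to a double bond, and C4-O7 drops to a single bond.

The step drawn here, read from left to right, is a 1,3-shift of a silyl group from nitrogen to oxygen.

What should this shift look like at its highest point? The forecaster pictured a single concerted event with a five-coordinate silicon bound to both the departing nitrogen and the arriving oxygen. It reasoned that the methyl group and the cyclopropyloxy group would keep the carbonyl oxygen nucleophilic, so the oxygen should reach for silicon readily. It thought silicon would accept a fifth neighbour easily.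

What should the step cost? The forecaster judged that the small nitrogen-silicon-oxygen angle would be the main cost, and that this cost would decide its figure for the barrier.

Where should the transition state stand? The forecaster argued that the electronic reorganization would be balanced, with nitrogen giving up silicon as it gained double-bond character to carbon and oxygen doing the reverse. That balance should favour both silicon bonds partly formed and a central position. The silicon-nitrogen distance was expected to be slightly longer than the silicon-oxygen distance.

Does a saddle point link the two sides? The calculation locates a transition state with a single imaginary frequency of 173i cm-1. Within that motion, of the stretching of the two forming and breaking bonds in the imaginary mode, Si5-O7 makes up 57%. The remainder of the motion is described from the other bond: of the stretching of the two forming and breaking bonds in the imaginary mode, Si5-N6 makes up 43%.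

How long are the bonds to silicon? The path opens with an Si5-N6 distance of 1.81 Å at the reactant end of the path. The saddle point has an Si5-N6 distance of 2.06 Å at the transition state. The forecast of 2.05 Å for Si5-N6 was 0.01 Å too short, which counts as a hit.

The arriving oxygen stands at an Si5-O7 distance of 1.99 Å. The forecast of 2.00 Å for Si5-O7 was 0.01 Å too long, which counts as a hit. The path closes with an Si5-O7 distance of 1.73 Å at the product end of the path.

How far have the bonds come? The charges are IAO charges and the bond orders are of Wiberg's kind, in the IAO basis, at B3LYP-D3(BJ)/def2-SVP. The bonds to the migrating silicon show Si5-O7 with a bond order of 0.40 at the transition state and Si5-N6 with a bond order of 0.43. The bonds at C4 show N6-C4 with a bond order of 1.47 and C4-O7 with a bond order of 1.28. Along the path, Si5-O7 has covered 57% of the way to its product bond order. For the bond to nitrogen, Si5-N6 has covered 45% of the way to its product bond order. Over both, the two forming and breaking bonds have made 51% of their change in bond order on average. On the position of the saddle point, the blind forecast that the transition state would be central holds: this is a central transition state.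

What do the atoms around silicon carry? Si5 has 1.20 e on Si5 at the reactant end of the path and 1.23 e on Si5 at the transition state. N6 has -0.45 e on N6 at the reactant end of the path and -0.39 e on N6 at the transition state. O7 has -0.53 e on O7 at the reactant end of the path and -0.56 e on O7 at the transition state.

That leaves the energies. What follows is free energy (harmonic, 1 atm) at PBE0-D3(BJ)/def2-SVP on geometries from B3LYP-D3(BJ)/def2-SVP in the gas phase wherever nothing else is named, with each barrier counted from the reactant at its lowest located minimum. For the two sides of the step, the calculation gives a reaction energy of 10.6 kcal/mol in free energy (harmonic, 1 atm) between the separate, relaxed molecules of the two sides at PBE0-D3(BJ)/def2-SVP//B3LYP-D3(BJ)/def2-SVP in the gas phase.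

How high is the pass between them? The shift has a 22.2 kcal/mol barrier in free energy (harmonic, 1 atm) above the reactant at its lowest located minimum at PBE0-D3(BJ)/def2-SVP//B3LYP-D3(BJ)/def2-SVP in the gas phase. The blind forecast of 24.0 kcal/mol for the barrier in free energy (harmonic, 1 atm) above the reactant at its lowest located minimum at PBE0-D3(BJ)/def2-SVP//B3LYP-D3(BJ)/def2-SVP in the gas phase was 1.8 kcal/mol too high, which counts as a hit.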